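In the reactant `[H]/N=[C:7](/[O:8]C)[C:9](O)=[CH2:5]`, the methoxy oxygen O8 is bonded to the imine carbon C7, which also carries the imine nitrogen with its hydrogen. C7 is joined to C9, the carbon that bears the hydroxyl group, and C9 is drawn with a double bond to the terminal methylene carbon C5. The migrating group's origin and its destination are thus separated by a single atom, C9.

In the product `C[O:8][CH2:5][C:9](O)=[C:7]=N`, the methoxy group sits on C5. The step therefore requires that C5-O8 forms and that C7-O8 breaks. As drawn, C9-C5 drops to a single bond, and C7-C9 rises to a double bond, which leaves C7 doubly bonded on both sides, to C9 and to nitrogen. The hydroxyl group stays on C9 throughout, and the methyl group stays on O8. At the saddle point the reacting atoms C5, C9, C7 and O8 form a ring of four atoms.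

The saddle point and the minima on either side of it were optimised at B3LYP-D3(BJ)/def2-SVP in the gas phase; every other level discussed below is a single point on those geometries. Two questions are open. How high is the barrier for carrying the methoxy group across C9 through this four-atom ring? And by how much does the number differ among the levels applied to this one saddle point?

As to convention, energies are given in electronic energy at B3LYP-D3(BJ)/def2-SVP in the gas phase, unless something else is named, and a barrier is counted from the minimum at the reactant end of the path. For the migration of O8 from C7 to C5, on the geometries optimised at B3LYP-D3(BJ)/def2-SVP, the saddle point's and those of the minima on both sides, the barrier in electronic energy above the minimum at the reactant end of the path in the gas phase comes to 85.9 kcal/mol at B3LYP-D3(BJ)/def2-SVP, 86.1 kcal/mol at B3LYP/def2-SVP, 89.2 kcal/mol at M06-2X/def2-TZVP and 87.0 kcal/mol at ωB97M-V/def2-TZVP.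

What does the step cost or return between its end points? The geometry's own level yields a reaction energy in electronic energy between the minima at the two ends of the path at B3LYP-D3(BJ)/def2-SVP in the gas phase that comes to 32.1 kcal/mol. Removing the dispersion term leaves a reaction energy in electronic energy between the minima at the two ends of the path at B3LYP/def2-SVP//B3LYP-D3(BJ)/def2-SVP in the gas phase that comes to 31.9 kcal/mol. The first of the triple-zeta single points has a reaction energy in electronic energy between the minima at the two ends of the path at M06-2X/def2-TZVP//B3LYP-D3(BJ)/def2-SVP in the gas phase that comes to 31.5 kcal/mol. The remaining single point returns a reaction energy in electronic energy between the minima at the two ends of the path at ωB97M-V/def2-TZVP//B3LYP-D3(BJ)/def2-SVP in the gas phase that comes to 32.3 kcal/mol.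

There remain the shifts of the barrier against the level of the geometry, taken in the same order. On the contribution of the dispersion correction, at B3LYP-D3(BJ)/def2-SVP, in electronic energy, the D3(BJ) dispersion term moves the barrier, counted from the minimum at the reactant end of the path, by 0.3 kcal/mol, which counts as about the same. For the next level in the sequence, set against B3LYP-D3(BJ)/def2-SVP, M06-2X/def2-TZVP//B3LYP-D3(BJ)/def2-SVP raises the barrier, counted from the minimum at the reactant end of the path, by 3.4 kcal/mol, both in electronic energy in the gas phase. Finally, set against B3LYP-D3(BJ)/def2-SVP, ωB97M-V/def2-TZVP//B3LYP-D3(BJ)/def2-SVP raises the barrier, counted from the minimum at the reactant end of the path, by 1.2 kcal/mol, both in electronic energy in the gas phase.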